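You begin with what the drawing tells you, so read the groups off the reaction as drawn: `C[C@@H:6]1[O:4][CH:5]=[C:8]1c1cccnc1>>C/[CH:6]=[C:8](\c1cccnc1)[CH:5]=[O:4]`. As drawn, from left to right, this step is a four-electron ring opening of a 2H-oxete.

What do you see on the left? A four-membered ring of three carbons and one oxygen: C6, O4, C5 and C8, closed by the single bond between C8 and C6. And what sits on those atoms? C6 is the one saturated ring carbon; it carries a methyl group and one hydrogen, and the drawing gives it a defined configuration. O4 carries nothing beyond its two ring bonds, one to C6 and one to C5. C5 carries one hydrogen and is joined to C8 by the ring's double bond. C8 carries no hydrogen. It bears a pyridyl group instead, attached through the pyridine carbon that stands one carbon away from the pyridine nitrogen. The molecule is neutral, and the drawing shows a formal charge on no atom.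

Now, which bonds change? O4-C6 breaks, and it is the one bond in this step that breaks. The other three changes lie between atoms that are bonded already, on both sides of the arrow. O4-C5 rises to a double bond. C8-C6 rises to a double bond. C5-C8 drops to a single bond. The methyl group, the pyridyl group and both hydrogens stay on the atoms that carried them.

And what stands on the right? An open-chain unsaturated aldehyde: C5 is now the aldehyde carbon with O4 as its carbonyl oxygen, and the new carbon-carbon double bond, as drawn, has the methyl group and the pyridyl group on the same side.

B3LYP-D3(BJ)/def2-SVP for energies, geometries and harmonic frequencies alike, an ideal gas at 298.15 K and 1 atm; in this class one molecule passes through the saddle point, and barriers count from the reactant at its lowest located minimum. The Gibbs free energy of activation is the electronic barrier plus the changes in zero-point energy and thermal enthalpy, plus the entropy term, which is minus the temperature times the change in entropy. 23.5 kcal/mol in electronic energy, 21.5 kcal/mol in free energy: a correction of -2.0 kcal/mol. One molecule keeps its translation and nearly all its rotation: the entropy term alone comes to -0.3 kcal/mol. Over 212 counted reactions of the class: a median of -1.9 kcal/mol, -2.6 kcal/mol to -1.0 kcal/mol for four in five; here it lies inside that range. For a further reaction of the class: its electronic barrier less 1.9 kcal/mol, margin 0.9 kcal/mol: enough in at least four of five counted reactions. 23.5 kcal/mol less 1.9 kcal/mol leaves 21.6 kcal/mol; computed: 21.5 kcal/mol; the gap, 0.1 kcal/mol, lies inside the margin.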